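`CN(C)C(=O)[C:9](/[CH:8]=[CH:1]\[CH:2]=[CH:6]\C)=[C:3]=O`

Bonds to make and break, from C3-C6 outward, as drawn: `CN(C)C(=O)[C:9](/[CH:8]=[CH:1]\[CH:2]=[CH:6]\C)=[C:3]=O>>CN(C)C(=O)[C:9]1=[CH:8][CH:1]=[CH:2][C@H:6](C)[C:3]1=O`. The step drawn here, read from left to right, is a six-electron ring closure of a dienylketene to a cyclohexa-2,4-dienone. C3-C6 forms, and it is the one new bond of the step; the drawing has no bond breaking outright. On the left stands an open chain with the ketene unit at one end: C3 carries the oxygen and is double-bonded to C9, and from C9 the chain runs through C8, C1 and C2 to C6. C3-C9, C8-C1 and C2-C6 are the double bonds of that chain, and each drops to a single bond. C9-C8 rises to a double bond, and C1-C2 does too. On the right stands a six-membered ring, a cyclic ketone with C3 as its carbonyl carbon. C9 carries the dimethylamide group on both sides, and in the product that group sits on a ring carbon bonded to the carbonyl carbon. C6 carries the methyl group and one hydrogen. In the reactant it is the doubly bonded carbon of a chain; in the product it is a saturated ring carbon with four different neighbours, a stereocentre drawn with one configuration.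

By reaction energy is meant the difference between the reactant and the product, each at its lowest located minimum; electronic energies in the gas phase are used throughout; the geometries come from B3LYP-D3(BJ)/def2-SVP and stay the same at both levels. At B3LYP-D3(BJ)/def2-SVP this step's reaction energy is -22.9 kcal/mol; at B3LYP-D3(BJ)/def2-TZVP it is -19.6 kcal/mol; that is a shift of +3.3 kcal/mol. Among the 127 steps counted for this class, the median shift is +3.3 kcal/mol and eight of ten fall between +2.5 kcal/mol and +4.2 kcal/mol; this step is among those counted and lies inside that span. On a further step of the class, its reaction energy at B3LYP-D3(BJ)/def2-SVP plus 3.3 kcal/mol stands for the one at B3LYP-D3(BJ)/def2-TZVP; the margin is 0.9 kcal/mol (how far the span above reaches from its median); it is the shift's spread that the margin measures: how near either level comes to the true value is another matter. Worked on this step, -22.9 kcal/mol plus 3.3 kcal/mol makes -19.6 kcal/mol: the value at B3LYP-D3(BJ)/def2-TZVP, to the tenth.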